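The reactant end of the path, where no bond has yet started to change, holds two molecules, and the whole step is drawn as `CO/[CH:2]=[CH:6]/[CH2:5][B:1](OC)OC.FC[CH:4]=[O:8]>>CO[C@H:2]([CH:6]=[CH2:5])[C@H:4](CF)[O:8][B:1](OC)OC`. The step drawn here, read from left to right, is an allylboration of an aldehyde. One molecule, `CO/[CH:2]=[CH:6]/[CH2:5][B:1](OC)OC`, is a boronic ester: B1 carries two methoxy groups and the methylene carbon C5, and C5 is joined to C6. C6 is double-bonded to C2, and C2 bears a methoxy group and one hydrogen, so the chain from B1 to C2 ends in an enol ether. The methoxy group on C2 and the carbon C5 are drawn trans across that double bond. The other molecule, `FC[CH:4]=[O:8]`, is fluoroacetaldehyde: C4 carries O8 by a double bond, one hydrogen and a fluoromethyl group. Fluorine thus stands on the carbon next to the reacting aldehyde carbon, and oxygen stands directly on the reacting alkene carbon C2. Reading the two ends of the step against each other gives the bond changes. Two bonds form: C2-C4 joins the methoxy-bearing carbon to the aldehyde carbon, and B1-O8 joins boron to the aldehyde oxygen. One bond breaks: C5-B1, which takes boron off the methylene carbon. Three bonds change order in the drawn structures: O8-C4 drops to a single bond, C2-C6 drops to a single bond, and C6-C5 rises to a double bond. The double bond has thus moved along the three-carbon chain, and C5 and C6 end as a vinyl group with C5 as its terminal methylene. In the product, `CO[C@H:2]([CH:6]=[CH2:5])[C@H:4](CF)[O:8][B:1](OC)OC`, C2 carries the methoxy group, the vinyl group, one hydrogen and C4, while C4 carries the fluoromethyl group, one hydrogen, C2 and O8. O8 in turn is bonded to B1, which keeps both of its methoxy groups, so boron now has three oxygens and the product is a borate ester. C2 and C4 are both stereocentres as drawn. The atoms B1, C5, C6, C2, C4 and O8 are the reacting atoms, and at the saddle point they form a ring of six atoms, in a boat shape. At B3LYP-D3(BJ)/def2-SVP in the gas phase: electronic energies, counted from the complex of the two partners; a bond's progress is the share made of its change in Wiberg bond order between the path's two ends. The barrier comes to 16.1 kcal/mol, the reaction energy to -31.8 kcal/mol. The saddle point has C2-C4 at 2.22 Å (bond order 0.32), B1-O8 at 1.55 Å (bond order 0.71) and C5-B1 at 1.79 Å (bond order 0.64). 43%: so far, on the mean, the three forming and breaking bonds have come at the saddle point; over 67 steps of the class, computed alike, the median is 38%, and the middle eight tenths run from 29% to 45%: this step lies inside that span. Up to a reaction energy of -36.4 kcal/mol, their median, these steps make up the more downhill half, with saddle points at a median of 34%; the other half at 43%: in this class the bonds have come less far at the saddle points of the more downhill steps; this step is of the less downhill half. The 87 classes computed alike, cut in three by their median reaction energies: in the most downhill third (-107.9 kcal/mol to -31.5 kcal/mol) the classes' saddle points lie at a median of 27%, in the middle third at 39%, in the third at the uphill end (-9.5 kcal/mol to +39.7 kcal/mol) at 51%; this step's class, at -36.4 kcal/mol, is of the first third; for related steps textbooks know this direction, the more downhill the earlier the saddle point, as the Hammond postulate. On a next step of this step's class allow for 9 points to either side of the class's median: eight of ten or more of its steps lie within that; less far the more downhill that next step is.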